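`O=[C:2]=[CH:5]F.CCOC[CH:6]=[O:3]`

Start with the bonds, everyone. C5-C6 forms and C2-O3 forms. C5-C2 drops to a single bond, and C6-O3 drops to a single bond. C5 carries the fluorine, C6 carries the ethoxymethyl chain, and O3 is the oxygen of the aldehyde group. From `O=C=CF` and `CCOCC=O` you arrive at `CCOC[C@@H]1OC(=O)[C@H]1F`, which holds a four-membered ring.

What stands open? How high is the barrier of this step? And when you quote that barrier, which kind of energy do you mean, and where do you start counting?

Let us fix a convention before any number. Energies are given in electronic energy at ωB97M-V/def2-TZVP//B3LYP-D3(BJ)/def2-SVP in the gas phase, unless something else is named, and a barrier is counted from the separated molecules. The calculation gives the step a barrier in electronic energy above the separated molecules at ωB97M-V/def2-TZVP//B3LYP-D3(BJ)/def2-SVP in the gas phase that comes to 13.9 kcal/mol.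

What happens once zero-point energy enters? The computed step now shows a barrier in electronic energy with zero-point energy above the separated molecules at ωB97M-V/def2-TZVP//B3LYP-D3(BJ)/def2-SVP in the gas phase that comes to 16.2 kcal/mol. And enthalpy? Here you read a barrier in enthalpy above the separated molecules at ωB97M-V/def2-TZVP//B3LYP-D3(BJ)/def2-SVP in the gas phase that comes to 15.2 kcal/mol.

Now free energy, in its harmonic form. The step carries a barrier in free energy (harmonic, 1 atm) above the separated molecules at ωB97M-V/def2-TZVP//B3LYP-D3(BJ)/def2-SVP in the gas phase that comes to 28.6 kcal/mol.

The treatment after Grimme gives each vibration an entropy between that of a harmonic oscillator and that of a free rotor, closer to the rotor the softer the vibration, while zero-point energy and enthalpy stay harmonic. In that treatment the calculation arrives at a barrier in free energy (low modes after Grimme, 1 atm) above the separated molecules at ωB97M-V/def2-TZVP//B3LYP-D3(BJ)/def2-SVP in the gas phase that comes to 29.3 kcal/mol.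

What about the standard state? Switch it, and you have a barrier in free energy (harmonic, 1 M) above the separated molecules at ωB97M-V/def2-TZVP//B3LYP-D3(BJ)/def2-SVP in the gas phase that comes to 26.7 kcal/mol. Its Grimme counterpart is a barrier in free energy (low modes after Grimme, 1 M) above the separated molecules at ωB97M-V/def2-TZVP//B3LYP-D3(BJ)/def2-SVP in the gas phase that comes to 27.4 kcal/mol.

Now the other question: where do you start counting? Counted from the complex of the two partners the barrier in electronic energy at B3LYP-D3(BJ)/def2-SVP in the gas phase is 7.2 kcal/mol higher than counted from the separated molecules. Keep basis-set superposition in mind: with a double-zeta basis, partners that sit close use each other's basis functions, so the complex and the saddle point both come out a few kcal/mol too low relative to the separated molecules.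

Take the complex as your zero for the barriers from the start of this talk. From there the computed step has a barrier in electronic energy above the complex of the two partners at ωB97M-V/def2-TZVP//B3LYP-D3(BJ)/def2-SVP in the gas phase that comes to 18.4 kcal/mol. The last number on your list is a barrier in free energy (harmonic, 1 atm) above the complex of the two partners at ωB97M-V/def2-TZVP//B3LYP-D3(BJ)/def2-SVP in the gas phase that comes to 21.2 kcal/mol.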